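`C[C:9](C)=[CH:4]/[CH:7]=[CH:1]\[N:6]=[C:5]=O`

Start with the bonds. C9-C7 forms and C4-C5 forms; those are the two new bonds, and nothing is marked as breaking. You can read the whole change off the labelled equation `C[C:9](C)=[CH:4]/[CH:7]=[CH:1]\[N:6]=[C:5]=O>>C[C:9]1(C)[CH:4]2[C:5](=O)[N:6]=[CH:1][CH:7]21`.

What do you have in hand at the start? The reactant `C[C:9](C)=[CH:4]/[CH:7]=[CH:1]\[N:6]=[C:5]=O` is an open chain. Two methyl groups sit on C9, the chain runs through C4, C7 and C1 to N6, and it ends in the isocyanate carbon C5 with its oxygen. What do you have at the end? The product `C[C:9]1(C)[CH:4]2[C:5](=O)[N:6]=[CH:1][CH:7]21` is bicyclic. One ring holds C9, C4 and C7; the other holds C4, C5, N6, C1 and C7.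

Now follow the old double bonds. C9-C4 drops to a single bond. C5-N6 drops to a single bond. C7-C1 drops to a single bond. C1-N6 rises to a double bond. At the saddle point the reacting atoms form a ring of six atoms.

Where do the geometries come from? The saddle point and the minima on both sides of it were optimised at B3LYP-D3(BJ)/def2-SVP, in the gas phase; the two other levels are single points on those structures. Two questions are open, then. How high is the barrier? And what does the number become when you change the level?

You need a convention for that: unless something else is named, an energy here is an electronic energy at B3LYP-D3(BJ)/def2-SVP in the gas phase, and a barrier is counted from the minimum at the reactant end of the path.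

Take the shifts, one level at a time. For this saddle point, going from B3LYP-D3(BJ)/def2-SVP to M06-2X/def2-TZVP//B3LYP-D3(BJ)/def2-SVP, in electronic energy in the gas phase, raises the barrier, counted from the minimum at the reactant end of the path, by 3.3 kcal/mol. For the remaining level, going from B3LYP-D3(BJ)/def2-SVP to ωB97M-V/def2-TZVP//B3LYP-D3(BJ)/def2-SVP, in electronic energy in the gas phase, moves the barrier, counted from the minimum at the reactant end of the path, by 0.1 kcal/mol, which counts as about the same.

And the barriers themselves, in that order of levels? In the calculation, with the saddle point and the minima on both sides kept as optimised at B3LYP-D3(BJ)/def2-SVP, the barrier in electronic energy above the minimum at the reactant end of the path in the gas phase comes to 45.3 kcal/mol at B3LYP-D3(BJ)/def2-SVP, 48.6 kcal/mol at M06-2X/def2-TZVP and 45.2 kcal/mol at ωB97M-V/def2-TZVP.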